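Two bonds have to be made in `C[C:5]#[N+:7][CH2-:6].C/[CH:9]=[N:8]/C>>C[C:5]1=[N:7][CH2:6][N:8](C)[C@H:9]1C`: C5-C9 and C6-N8. As drawn, from left to right, this step is a 1,3-dipolar cycloaddition of a nitrile ylide to an imine.

Start with what goes into the flask, atom by atom. The nitrile ylide is `[CH2-:6][N+:7]#[C:5]C`. Its working part runs C5, N7, C6. C5 is triple-bonded to N7 and carries a methyl group, and that methyl is the only substituent on this partner. N7 has the formal plus charge and bears no group of its own. C6 is a methylene carbon with two hydrogens and the formal minus charge. The imine is `C/[CH:9]=[N:8]/C`. Its working part is the double bond between C9 and N8. C9 carries a methyl group and one hydrogen, and N8 carries a methyl group. There are no esters, no aryl rings and no heteroatom substituents anywhere: apart from the hydrogens, every group on a reacting atom is a methyl.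

Now pair up the ends. The methyl-bearing carbon of the ylide, C5, meets the imine carbon C9, and the new bond C5-C9 is a carbon-carbon bond. The methylene end of the ylide, C6, meets the imine nitrogen N8, and the new bond C6-N8 is a carbon-nitrogen bond. C9-N8 drops to a single bond. C6-N7 is drawn as a single bond on both sides of the arrow. The triple bond of the ylide is drawn as a double bond in the product. Nothing is cut outright in the drawn scheme, and no atom is lost or gained: the two molecules simply add up to one.

The product is `C[C:5]1=[N:7][CH2:6][N:8](C)[C@H:9]1C`, a neutral five-membered ring. Going round it, the atoms read C5, N7, C6, N8, C9 and back to C5. C5 keeps its methyl group and its double bond to N7. C6 is a methylene bridge between the two nitrogens. N8 has three carbons on it. C9 now bears a hydrogen, a methyl group, N8 and C5, and it is the stereocentre of the drawn product.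

Energies are electronic, at B3LYP-D3(BJ)/def2-SVP in the gas phase, counted from the complex of the two partners; how far a bond has come means the share made of its change in Wiberg bond order between the path's two ends. 10.6 kcal/mol is the barrier, -56.0 kcal/mol the reaction energy. The saddle point in numbers: C5-C9 2.32 Å (bond order 0.28) and C6-N8 2.34 Å (bond order 0.24). On the mean the two forming bonds have come 26% of their way at the saddle point; the 31 steps of its class computed alike show a median of 26%, eight of ten between 25% and 27%: this step lies at that median. Halved at the median of their reaction energies, -57.1 kcal/mol, these steps show a median of 26% at the saddle points of the more downhill half and of 27% in the other half: within a point of each other: in this class the two halves do not part; this step is of the less downhill half. Beside two other classes computed alike, from the most downhill on, each with its median reaction energy and the median of how far the bonds have come at its saddle points: this step's own class, 31 steps: -57.1 kcal/mol, 26%; 151 steps of the kind a transfer of two hydrogens from an amine borane to a carbonyl group: -16.4 kcal/mol, 38%; 93 steps of the kind an uncatalysed transfer of two hydrogens from an alcohol to a carbonyl group: +5.8 kcal/mol, 51%. On a next step of this step's class allow for one point to either side of the class's median: eight of ten or more of its steps lie within that. On the same geometries the more reliable ωB97M-V/def2-TZVP gives this step a reaction energy of -63.1 kcal/mol. At ωB97M-V/def2-TZVP the median reaction energy for this step's class would be about -64 kcal/mol in place of -57.1 kcal/mol.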